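`O=[C:5]1[O:11][C@@H:1]2[CH:7]=[CH:10][C@@:4]1(F)[C:8](c1ccc(C(F)(F)F)cc1)=[CH:2]2>>O=[C:5]=[O:11].FC(F)(F)c1ccc(-[c:8]2[c:4](F)[cH:10][cH:7][cH:1][cH:2]2)cc1`

`O=[C:5]1[O:11][C@@H:1]2[CH:7]=[CH:10][C@@:4]1(F)[CH:8]=[CH:2]2>>O=[C:5]=[O:11].F[c:4]1[cH:10][cH:7][cH:1][cH:2][cH:8]1`

One class holds both reactions shown: taken from left to right as drawn, either one is a retro-Diels-Alder loss of carbon dioxide from the bicyclic adduct of a 2-pyrone and an alkyne.

One group separates the two reactions: C8 bears a 4-(trifluoromethyl)phenyl ring in the 4-(trifluoromethyl)phenyl member and a hydrogen atom in the hydrogen member. On the left-hand side of each stands a bicyclic lactone whose bridgeheads C1 and C4 are joined by three two-atom bridges: C10-C7 and C8-C2, each drawn as a double bond, and the ester link O11-C5, with C5 attached to C4 and O11 attached to C1. Fluorine sits on C4. On the right-hand side of each stand two molecules: carbon dioxide, made up of C5, O11 and the carbonyl oxygen, and a benzene ring of C1, C2, C8, C4, C10 and C7. In the hydrogen member that ring is fluorobenzene; in the 4-(trifluoromethyl)phenyl member it is part of a fluorinated biaryl. Two bonds break, C4-C5 and C1-O11, and the right-hand side has no bond between atoms that are unbonded on the left. O11-C5 rises to a double bond. C4-C10, C4-C8, C7-C1 and C1-C2 gain double-bond character, and C10-C7 and C8-C2, double on the left, are benzene ring bonds on the right. The changed group stands on C8 on both sides. On the left, C8 is bonded to C4, an end of the broken C4-C5 bond, and C2 stands between C8 and C1, an end of the broken C1-O11 bond. On the right, the group occupies the ring position next to the fluorine-bearing C4.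

The structures of reactants and products were optimised once, in the gas phase, and both media use them; neither the kind of energy nor the level changes: each number is an electronic reaction energy at B3LYP-D3(BJ)/def2-SVP; for both members the reaction energy is taken between the separate, relaxed molecules of the two sides, right-hand side less left-hand side; two reaction energies within 1.0 kcal/mol of each other are too close to call; otherwise the more negative one is named as the lower.

The reaction energies in the gas phase are -50.9 kcal/mol (the 4-(trifluoromethyl)phenyl member) and -53.5 kcal/mol (the hydrogen member): a difference of 2.6 kcal/mol, and the hydrogen member lies lower.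

Taken in a conductor-like polarizable continuum model of acetonitrile, the reaction energy is -47.5 kcal/mol in the 4-(trifluoromethyl)phenyl member's case and -49.8 kcal/mol in the hydrogen member's; the two differ by 2.3 kcal/mol, with the hydrogen member the lower.

The hydrogen member's reaction energy less the 4-(trifluoromethyl)phenyl member's equals the energy of an exchange on paper, in which the hydrogen member's reaction runs forwards and the 4-(trifluoromethyl)phenyl member's backwards.

Putting the conductor-like model of acetonitrile in place of the gas phase shifts the 4-(trifluoromethyl)phenyl member's reaction energy by +3.4 kcal/mol and the hydrogen member's by +3.7 kcal/mol; the difference reads -2.6 kcal/mol in the gas phase and -2.3 kcal/mol in the conductor-like model of acetonitrile and so changes by 0.3 kcal/mol.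

In this class, where 326 pairs of 245 reactions are counted, 0.3 kcal/mol is the median size of a difference's change, 3.1 kcal/mol that of a reaction energy's shift; in eight pairs out of ten the change is 0.5 kcal/mol or less; of 247 pairs with a lower member in the gas phase, that member is still the lower in the conductor-like model of acetonitrile in 234, the other one in none, and the call is too close in 13; this pair was itself counted.

Looking ahead to the next pair of this class, the difference in the gas phase serves as the estimate in the conductor-like model of acetonitrile, to within 0.5 kcal/mol eight times out of ten; in 234 of the 247 ranked pairs the lower member stays the same; the 0.3 kcal/mol of a difference compares with 3.1 kcal/mol for a reaction energy on its own: at least double; agreement between the two settings is counted; the accuracy of the continuum model is a separate matter.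

This pair's own difference changes by 0.3 kcal/mol between the two settings, within the rule's 0.5 kcal/mol; the hydrogen member stays the lower member, in the gas phase and in the conductor-like model of acetonitrile.

How often such an estimate holds was counted on some computed cases of the class; for further cases it may hold less often.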